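Look at the drawing with me: `O=[S@:1](c1ccccn1)[O:4][CH2:2][C:3]#[CH:5]>>O=[S@@:1](c1ccccn1)([CH:5]=[C:3]=[CH2:2])=[O:4]`. The step drawn here, read from left to right, is a [2,3] rearrangement of a propargyl sulfinate to an allenyl sulfone.

What sits on the reacting atoms? In the sulfinate, S1 carries three groups: a doubly bonded oxygen, a pyridine ring joined through the carbon next to the ring nitrogen, and O4. O4 is singly bonded to S1 and to the methylene carbon C2. C2 is joined to C3, and C3 is triply bonded to C5, which bears one hydrogen. Which bonds have to change? C2-O4 breaks, and C5-S1 forms. C3-C2 rises to a double bond, and O4-S1 rises to a double bond. C5-C3, a triple bond in the sulfinate, is a double bond in the sulfone. What do you have on the right? S1 carries four groups: C5, O4, the other oxygen and the pyridine ring. C3 is doubly bonded to both C5 and C2, and C2 is a methylene end. At the saddle point, the reacting atoms S1, O4, C2, C3 and C5 form a ring of five atoms.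

Every barrier here is an electronic energy at B3LYP-D3(BJ)/def2-SVP; every barrier is taken from the reactant at its lowest located minimum; a solvent model enters by single points alone, on the geometries optimised in the gas phase. The barrier of this step is 35.1 kcal/mol in the gas phase, 32.8 kcal/mol in a conductor-like polarizable continuum model of acetonitrile, a shift of -2.3 kcal/mol with the change of medium. Among the steps counted for the class, 79 in all, the shift of the barrier has -1.9 kcal/mol as its median and -3.1 kcal/mol to -1.3 kcal/mol as the span of eight in ten; this step belongs to those counted and lies within that span. For a further step that belongs to this class, its barrier in the gas phase less 1.9 kcal/mol stands for the one in the conductor-like model of acetonitrile; the margin that goes with the estimate is 1.2 kcal/mol, the span's greatest distance from the median; the margin is on the shift alone, not on how true the continuum model is; the margin of this class is larger than half of its median shift (1.2 kcal/mol against 1.9 kcal/mol): in eight of ten counted steps the barrier shifts the same way, by -3.1 kcal/mol at one end and -1.3 kcal/mol at the other. For the step at hand, 35.1 kcal/mol less 1.9 kcal/mol gives 33.2 kcal/mol; computed in the conductor-like model of acetonitrile, the barrier is 32.8 kcal/mol; the two lie 0.4 kcal/mol apart, inside the margin; the barrier in the gas phase, left as it is, lies 2.3 kcal/mol from the value computed in the conductor-like model of acetonitrile.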